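What would the barrier and the transition state look like for this step, and how close can one get from the structures alone?

Start with what the forecaster could see: the structures, the bonds that change, the level, the medium and what was asked. It could see no number of the calculation. Here is the step: `O=[N+]([O-])c1cccc([C@H:8]2[CH:7]=[CH:10][CH2:6][CH:9]=[CH:2]2)c1>>O=[N+]([O-])c1cccc(-[c:8]2[cH:7][cH:10][cH:6][cH:9][cH:2]2)c1.[H][H]`. The step drawn here, read from left to right, is a loss of dihydrogen from a cyclohexa-1,4-diene to an arene.

Read the drawn ring slowly before going on. It has six members. C8 carries H8 and the nitrophenyl group, and it is joined to C7 and C2. C6 is a methylene carbon that carries H6, and it is joined to C10 and C9. The double bonds of the ring are drawn at C7-C10 and C9-C2. The nitro group stands meta to the bond that joins the two rings. Across the arrow, H8-C8 and C6-H6 break, and H8-H6 forms.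

The forecaster reasoned that both carbon-hydrogen bonds would break in the same event that forms the new bond between the hydrogens. It expected the product to gain a full aromatic ring and a stable diatomic, which should make the step strongly favourable. The forecaster argued that the barrier would stem from two strong carbon-hydrogen bonds being largely broken at the top, while H8-H6 would be only partly formed and the ring's stabilisation would be only partly developed. The forecaster judged that the nitro group would have only a small inductive effect on that barrier, since it would have no direct conjugation with C8. It reasoned that C6 would be the less assisted end of the ring, so C6-H6 should be stretched to a moderate degree. The forecaster pictured H8-H6 as clearly developing at the top and still short of a bonding length. The forecaster concluded that the strong driving force and the large reorganization would give a central transition state.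

Now take the optimised structures, beginning with the two bonds to the departing hydrogens. The reactant ring has an H8-C8 distance of 1.11 Å at the reactant end of the path and a C6-H6 distance of 1.11 Å. At the saddle point the first of these reaches an H8-C8 distance of 1.50 Å at the transition state. The methylene end of the ring shows a C6-H6 distance of 1.46 Å; the forecast of 1.40 Å for C6-H6 came out 0.06 Å too short, which counts as a hit. H8-C8 at the transition state, 1.50 Å, is longer than C6-H6, 1.46 Å. Between the two hydrogens the saddle point has an H8-H6 distance of 1.05 Å at the transition state, and the forecast of 1.02 Å for H8-H6 came out 0.03 Å too short, which counts as a hit. The departing molecule of dihydrogen has an H8-H6 distance of 0.76 Å at the product end of the path.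

Lengths alone leave open how far each bond has come, and for that we turn to bond orders. Here by bond order is meant the Wiberg bond order in the IAO basis, by charge the IAO charge, at B3LYP-D3(BJ)/def2-SVP. The three bonds to the hydrogens show H8-C8 with a bond order of 0.46 at the transition state, C6-H6 with a bond order of 0.48 and H8-H6 with a bond order of 0.41. The ring bonds at C8 show C8-C7 with a bond order of 1.16 and C8-C2 with a bond order of 1.15. Those at C6 show C10-C6 with a bond order of 1.17 and C6-C9 with a bond order of 1.17. The two remaining ring bonds show C7-C10 with a bond order of 1.73 and C9-C2 with a bond order of 1.73. As for progress, H8-C8 has made 50% of its change in bond order, and C6-H6 has made 48% of its change in bond order. H8-H6 has made 40% of its change in bond order. The three forming and breaking bonds have made 46% of their change in bond order on average, with a synchronicity of 0.94 at the transition state. The blind forecast that the transition state would be central holds: this is a central transition state. Along the path H8-C8 and C6-H6 change together, and the path has a single stage.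

That leaves the energy. For what comes now, barriers are counted from the minimum at the reactant end of the path; unless something else is named they are given in free energy (harmonic, 1 atm), in the gas phase, at ωB97X-D/def2-TZVP//B3LYP-D3(BJ)/def2-SVP. For the whole step the calculation reaches a -10.9 kcal/mol reaction energy in free energy (harmonic, 1 atm) between the minima at the two ends of the path at ωB97X-D/def2-TZVP//B3LYP-D3(BJ)/def2-SVP in the gas phase. The climb to the saddle point comes out as a barrier in free energy (harmonic, 1 atm) above the minimum at the reactant end of the path at ωB97X-D/def2-TZVP//B3LYP-D3(BJ)/def2-SVP in the gas phase that comes to 46.4 kcal/mol. The blind forecast of 44.0 kcal/mol for the barrier in free energy (harmonic, 1 atm) above the minimum at the reactant end of the path at ωB97X-D/def2-TZVP//B3LYP-D3(BJ)/def2-SVP in the gas phase came out 2.4 kcal/mol too low.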